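A: Start from the drawings. The methyl member is `C/[C:8]([OH:3])=[C:2](\O)[C:7](N)=O` and the amino member is `N[C:7](=O)/[C:2](O)=[C:8](/N)[OH:3]`. In both, C8 carries the hydroxyl oxygen O3 and is double-bonded to C2. C2 carries its own hydroxyl group and the amide carbon C7.

B: And the group that varies?

A: It sits on C8 itself, an atom that gives up a bond. C8-O3 breaks, C2-C7 breaks, C7-O3 forms. The reacting atoms form a ring of four atoms at the transition state. The products are a carbamic acid, `NC(=O)O`, and an ynol, `CC#CO` or `NC#CO`.

B: What would one say from the structures alone?

A: The forecaster reasoned that O3 would leave with its electron pair toward C7, so that C8 would become short of electrons during the crossing. It thought that the nitrogen lone pair should feed that carbon, while the methyl group should give only weak help.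

B: Any counterweight?

A: The forecaster argued that the amino reactant should be stabilised by conjugation through the double bond into the amide carbonyl, and that part of this would have to be surrendered. It judged that the effect at the transition state should outweigh this one. The amino member was expected to have the lower barrier, by a moderate margin.

B: Conventions, please.

A: For the energies, barriers are counted from the minimum at the reactant end of the path; unless something else is named they are given in electronic energy, in the gas phase, at ωB97M-V/def2-TZVP//B3LYP-D3(BJ)/def2-SVP. On which member: the blind forecast that the amino member would have the lower barrier holds: the barrier in electronic energy above the minimum at the reactant end of the path at ωB97M-V/def2-TZVP//B3LYP-D3(BJ)/def2-SVP in the gas phase for the methyl member, 90.3 kcal/mol, is higher than that for the amino member, 81.1 kcal/mol.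

B: How wide is the gap?

A: In the calculation, the barrier in electronic energy above the minimum at the reactant end of the path at ωB97M-V/def2-TZVP//B3LYP-D3(BJ)/def2-SVP in the gas phase of the amino member lies 9.2 kcal/mol below that of the methyl member. The blind forecast of 3.0 kcal/mol for the gap by which the amino member would lie below the other, both barriers taken in electronic energy above the minimum at the reactant end of the path at ωB97M-V/def2-TZVP//B3LYP-D3(BJ)/def2-SVP in the gas phase, came out 6.2 kcal/mol too small.

B: Now the transition states. I would ask about the bond at the substituted carbon.

A: A definition beforehand: bond orders are Wiberg bond orders in the IAO basis, at B3LYP-D3(BJ)/def2-SVP. The two members are about the same in the mean share of their change in bond order that the three forming and breaking bonds have made and the share of its change in bond order that C8-O3 has made, all at the transition state.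

B: And that bond against the others, within each member?

A: With the methyl group, C8-O3 is further along than C2-C7 at the transition state of the methyl member. With the amino group, C8-O3 is further along than C7-O3 at the transition state of the amino member, and C7-O3 is further along than C2-C7 at the transition state of the amino member.

B: How far has the carbon-carbon cleavage come?

A: The computed bond orders say that the share of its change in bond order that C2-C7 has made at the transition state of the amino member, 30%, is smaller than that at the transition state of the methyl member, 38%.

B: The new bond to the amide carbon?

A: In one case C7-O3 has made 64% of its change in bond order at the transition state of the methyl member. In the other C7-O3 has made 59% of its change in bond order at the transition state of the amino member.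

B: How evenly do the bonds change?

A: One finds a synchronicity of 0.82 at the transition state of the methyl member and a synchronicity of 0.77 at the transition state of the amino member. As for position along the path, the transition state is central in both members.

B: Where does each step end?

A: At the product end, the reaction energy in electronic energy between the minima at the two ends of the path at ωB97M-V/def2-TZVP//B3LYP-D3(BJ)/def2-SVP in the gas phase for the amino member, 42.2 kcal/mol, is higher than that for the methyl member, 24.7 kcal/mol.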